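`C[C:3](C)=[S+:8][O-:5].O=C/[CH:9]=[CH:4]/c1ccco1`

Start with the ring: at the saddle point of this step the five reacting atoms C3, S8, O5, C4 and C9 stand in one ring, and the bonds that change lie inside it. Here is the reaction as drawn: `C[C:3](C)=[S+:8][O-:5].O=C/[CH:9]=[CH:4]/c1ccco1>>C[C:3]1(C)[S:8][O:5][C@H:4](c2ccco2)[C@H:9]1C=O`.

What do you have on the left? One partner is a unit of three atoms in a row: C3, S8 and O5. C3 carries two methyl groups and a double bond to S8. S8 bears a formal positive charge, and O5, joined to S8 by a single bond, bears a formal negative charge. The other partner is an aldehyde with a carbon-carbon double bond between C9 and C4, drawn trans. C9 carries the formyl group and C4 carries the furan ring.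

Which atoms have to meet? Read the product. C3 now has a bond to C9, and O5 has a bond to C4, so the two ends of the three-atom unit have added across the two ends of the alkene, with S8 still between C3 and O5. What becomes of the double bonds? C3-S8 drops to a single bond, and so does C9-C4. The formal charges on S8 and O5 are gone in the product.

Now go round the carbons of the product. C3 holds two methyl groups, S8 and C9. C9 holds C3, C4, the formyl carbon and a hydrogen. C4 holds O5, C9, the furan ring and a hydrogen. C4 and C9 are stereocentres. What stays as it was? The carbon-oxygen double bond of the formyl group and the furan ring are drawn alike on both sides. The saddle point of this step is endo, with the formyl group s-trans to the reacting C9-C4 double bond.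

Energies are electronic, at B3LYP-D3(BJ)/def2-SVP; the barrier is counted from the complex of the two partners; each number in a solvent rests on single points at the gas-phase geometries and is set against the gas phase; 0.5 kcal/mol or less counts as about the same. The calculation gives this step a barrier of 19.8 kcal/mol in the gas phase. For acetonitrile, the conductor-like model raises the barrier by 0.7 kcal/mol; SMD raises it by 0.2 kcal/mol: the second counts as about the same as in the gas phase. For toluene, the conductor-like model raises the barrier by 0.4 kcal/mol; SMD raises it by 0.3 kcal/mol: both count as about the same as in the gas phase. Acetonitrile and toluene leave the barrier about where the other does, 0.3 kcal/mol apart, both in the conductor-like model. Charges are IAO charges. The labelled atoms are C3, S8 and O5 of the three-atom unit and C4 and C9 of the alkene, and at them C3-C9 and O5-C4 form while C3-S8 and C9-C4 drop to single bonds. Signs aside, the labelled atoms bear 0.55 e less charge at the transition state than at the reactant end of the path. Of every 100 steps computed alike whose labelled atoms bear over 0.10 e less charge, signs aside, at the transition state, acetonitrile in the conductor-like model lowers the barrier in 31, leaves it about the same in 35 and raises it in 34: this step is one of the 34 with the higher barrier; in SMD acetonitrile leaves this step's barrier about the same. A basis as small as def2-SVP describes oxidised sulfur poorly. With the geometries unchanged, a better level, ωB97M-V/def2-TZVP, gives this step a gas-phase barrier of 27.0 kcal/mol.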